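The one bond to be made in `CO[C:6](=[O:9])[N-:8][N+:4]#[C:5]c1ncco1>>CO[c:6]1[o:9][c:5](-c2ncco2)[n:4][n:8]1` is C5-O9, and none has to be broken. Reading the reactant as drawn, N4 carries the formal plus charge and N8 the formal minus charge. C5 is triple-bonded to N4 and also carries a five-membered ring with one nitrogen and one oxygen. C6 is bonded to N8 and holds the carbonyl oxygen O9 as well as a methoxy group. Counted round the product ring, C5, N4, N8, C6 and O9 make five atoms. On the way there, C6-O9 drops to a single bond and N8-C6 gains double-bond character. C5-N4 starts as a triple bond and ends as a ring bond.

As drawn, from left to right, this step is a ring closure of an N-acyl nitrile imine to a 1,3,4-oxadiazole. The ring closes through the carbonyl oxygen of the alkoxycarbonyl group on nitrogen, not through that group's alkoxy oxygen.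

As a chemist planning a ring closure, I want a barrier I can carry in my head, and any barrier belongs to some level. The saddle point and the minima on both sides were optimised at B3LYP-D3(BJ)/def2-SVP in the gas phase. The two other levels, B3LYP/6-31G(d) and M06-2X/6-31G(d), are single points on those structures. How high is the barrier at each level? What reaction energy goes with each? And how far does each single point stand from the level of the optimisation?

Unless something else is named, an energy here is an electronic energy at B3LYP-D3(BJ)/def2-SVP in the gas phase, and a barrier is counted from the reactant at its lowest located minimum. The climb to the saddle point comes out as a 12.5 kcal/mol barrier at B3LYP-D3(BJ)/def2-SVP in the gas phase, in electronic energy, above the reactant at its lowest located minimum. The first single point brings an 11.3 kcal/mol barrier at B3LYP/6-31G(d)//B3LYP-D3(BJ)/def2-SVP in the gas phase, in electronic energy, above the reactant at its lowest located minimum. The second single point brings a 12.9 kcal/mol barrier at M06-2X/6-31G(d)//B3LYP-D3(BJ)/def2-SVP in the gas phase, in electronic energy, above the reactant at its lowest located minimum.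

Now the whole step, from the open chain to the closed ring. The level of the optimisation assigns it a -22.5 kcal/mol reaction energy at B3LYP-D3(BJ)/def2-SVP in the gas phase, in electronic energy, between the reactant and the product, each at its lowest located minimum. The first single point on the same end points yields a -25.3 kcal/mol reaction energy at B3LYP/6-31G(d)//B3LYP-D3(BJ)/def2-SVP in the gas phase, in electronic energy, between the reactant and the product, each at its lowest located minimum. The second one yields a -33.1 kcal/mol reaction energy at M06-2X/6-31G(d)//B3LYP-D3(BJ)/def2-SVP in the gas phase, in electronic energy, between the reactant and the product, each at its lowest located minimum.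

Back at the saddle point, taking the single points in the same order, in electronic energy in the gas phase, the change from B3LYP-D3(BJ)/def2-SVP to B3LYP/6-31G(d)//B3LYP-D3(BJ)/def2-SVP lowers the barrier, counted from the reactant at its lowest located minimum, by 1.2 kcal/mol. For the second single point, in electronic energy in the gas phase, the change from B3LYP-D3(BJ)/def2-SVP to M06-2X/6-31G(d)//B3LYP-D3(BJ)/def2-SVP moves the barrier, counted from the reactant at its lowest located minimum, by 0.4 kcal/mol, which counts as about the same.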